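The forecaster's first thought on seeing the two molecules concerned which ends would meet. The drawing is `[CH2:3]=[CH:4][CH:5]=[O:1].CC(C)O[CH:6]=[C:2](C)C>>CC(C)O[C@H:6]1[O:1][CH:5]=[CH:4][CH2:3][C:2]1(C)C`. As drawn, from left to right, this step is a hetero-Diels-Alder reaction of a heterodiene with an alkene. Partner A is `[CH2:3]=[CH:4][CH:5]=[O:1]`, which bears O1, C3, C4 and C5, and partner B is `C[C:2](C)=[CH:6]OC(C)C`, which bears C2 and C6.

Reading the structures the way a synthetic chemist does, start with what is plainly there. Partner A is a chain of four atoms: C3 is its methylene end, C4 and C5 are its two inner atoms, and O1 is the carbonyl oxygen on C5. Partner B carries an isopropoxy group on C6 and two methyl groups on C2. C3-C2 forms and O1-C6 forms, so a ring of six atoms closes, with the isopropoxy group on the carbon next to the ring oxygen. The rest of the drawing changes as well: C3-C4 drops to a single bond, C5-O1 drops to a single bond, C2-C6 drops to a single bond and C4-C5 rises to a double bond.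

The forecaster reasoned that partner B would be the electron-rich side and partner A the electron-poor side. The isopropoxy group on C6 should push electron density toward C2. C2 should then attack C3, the electrophilic end of partner A. The forecaster expected the two new bonds to form very unequally. C3-C2 was expected to be the advanced bond at the transition state. The two methyl groups on C2 should stretch that contact slightly. The forecaster expected O1-C6 to stay a long contact, formed mainly as O1 captured the charge developing on C6. The same two methyl groups should also push the barrier up. The forecaster concluded that the transition state would be early, since O1-C6 should be barely formed and partner A only modestly distorted.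

What does the optimised saddle point look like? The new carbon-carbon contact shows a C3-C2 distance of 1.99 Å at the transition state. The forecast of 2.08 Å for C3-C2 came out 0.09 Å too long, which counts as a hit. The new carbon-oxygen contact shows an O1-C6 distance of 2.40 Å. The forecast of 2.68 Å for O1-C6 came out 0.28 Å too long. For comparison, the finished ring has a C3-C2 distance of 1.54 Å at the product end of the path and an O1-C6 distance of 1.43 Å.

Distances are one measure of progress, and electron sharing is another. The bond orders are of Wiberg's kind, in the IAO basis and the charges are IAO charges, at B3LYP-D3(BJ)/def2-SVP. The two new bonds carry a C3-C2 bond order of 0.50 at the transition state and an O1-C6 bond order of 0.17. The chain of partner A shows a C4-C5 bond order of 1.37, a C3-C4 bond order of 1.35 and a C5-O1 bond order of 1.53. On partner B, the old double bond shows a C2-C6 bond order of 1.32. C3-C2 stands at 52% of its change in bond order, and O1-C6 stands at 19% of its change in bond order. On average the two forming bonds stand at 35% of their change in bond order. The path runs in one stage. As for the sequence, along the path C3-C2 changes before O1-C6. The blind forecast that the transition state would be early holds: this is an early transition state.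

Now for what all this costs. What follows is enthalpy at ωB97M-V/def2-TZVP on geometries from B3LYP-D3(BJ)/def2-SVP in the gas phase, with each barrier counted from the separated molecules, wherever nothing else is named. What does each partner pay to reach its shape at the saddle point? The electronic distortion energy of partner A at B3LYP-D3(BJ)/def2-SVP in the gas phase, 19.3 kcal/mol, is larger than that of partner B, 14.7 kcal/mol. The 19.3 kcal/mol of electronic energy to distort partner A, the 14.7 kcal/mol of electronic energy to distort partner B and the electronic interaction energy of -24.4 kcal/mol between them add up to the barrier of 9.6 kcal/mol in electronic energy above the separated molecules at B3LYP-D3(BJ)/def2-SVP in the gas phase. The orbitals of the separated partners come next. The gap from the HOMO of partner A to the LUMO of partner B at B3LYP-D3(BJ)/def2-SVP, 8.1 eV, is larger than the gap from the HOMO of partner B to the LUMO of partner A at B3LYP-D3(BJ)/def2-SVP, 3.6 eV. For the step as a whole, the calculation has a reaction energy that comes to -32.3 kcal/mol in enthalpy between the separate, relaxed molecules of the two sides at ωB97M-V/def2-TZVP//B3LYP-D3(BJ)/def2-SVP in the gas phase.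

That leaves the height of the climb, the number a chemist planning this step looks for. On the geometries optimised at B3LYP-D3(BJ)/def2-SVP, the saddle point's and those of the minima on both sides, the barrier in enthalpy above the separated molecules in the gas phase comes to 10.8 kcal/mol at B3LYP-D3(BJ)/def2-SVP, 14.4 kcal/mol at M06-2X/6-31G(d), 9.1 kcal/mol at PBE0-D3(BJ)/def2-SVP, 18.7 kcal/mol at ωB97X-D/def2-TZVP and 17.7 kcal/mol at ωB97M-V/def2-TZVP. The blind forecast of 22.5 kcal/mol for the barrier in enthalpy above the separated molecules at ωB97M-V/def2-TZVP//B3LYP-D3(BJ)/def2-SVP in the gas phase came out 4.8 kcal/mol too high.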